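`C=[C:3](C/[CH:2]=[CH:8]\O)[CH:9]=O`

Two bonds have to be made, C3-C2 and C9-C8, and one has to go: C3-C9 breaks. In the starting material `C=[C:3](C/[CH:2]=[CH:8]\O)[CH:9]=O` the aldehyde carbon C9 hangs on C3, the carbon that also carries the terminal methylene group. One methylene link away sits the enol double bond between C2 and C8, with the hydroxyl group on C8. In the product `C=[C:3]1C[CH:2]1[CH:8](O)[CH:9]=O` C3 is joined to C2, so a three-membered ring has closed out of C3, the linking methylene carbon and C2. The formyl group has left C3 and now sits on C8, next to the hydroxyl group. C8-C2 drops to a single bond. The exocyclic methylene group stays on C3 throughout.

Read as a whole, the formyl group is handed across from C3 to C8 while C3 takes hold of C2. At the saddle point the reacting atoms C3, C2, C8 and C9 form a ring of four atoms.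

What does such a swap cost, and where does the product end of the path lie in energy? A word on conventions comes before any energy: the level is B3LYP-D3(BJ)/def2-SVP in the gas phase and the energies are given in electronic energy, unless something else is named; a barrier is counted from the minimum at the reactant end of the path. For the swap the optimised structures give a barrier of 79.1 kcal/mol in electronic energy above the minimum at the reactant end of the path at B3LYP-D3(BJ)/def2-SVP in the gas phase. The change from starting material to product comes out as a reaction energy of 23.5 kcal/mol in electronic energy between the minima at the two ends of the path at B3LYP-D3(BJ)/def2-SVP in the gas phase.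

What does a chemist who is handed such a number want to ask next? How does the number look when the same set of optimised structures is put through a different method? How does it look with the dispersion term left out? That single point yields a barrier of 79.4 kcal/mol in electronic energy above the minimum at the reactant end of the path at B3LYP/def2-SVP//B3LYP-D3(BJ)/def2-SVP in the gas phase, and at B3LYP-D3(BJ)/def2-SVP, in electronic energy, the D3(BJ) dispersion term moves the barrier, counted from the minimum at the reactant end of the path, by 0.3 kcal/mol, which counts as about the same. The matching energy of the step is a reaction energy of 23.1 kcal/mol in electronic energy between the minima at the two ends of the path at B3LYP/def2-SVP//B3LYP-D3(BJ)/def2-SVP in the gas phase.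

Next come the two levels with the triple-zeta basis set. What do they make of this saddle point? One of them returns a barrier of 77.3 kcal/mol in electronic energy above the minimum at the reactant end of the path at M06-2X/def2-TZVP//B3LYP-D3(BJ)/def2-SVP in the gas phase, beside a reaction energy of 19.5 kcal/mol in electronic energy between the minima at the two ends of the path at M06-2X/def2-TZVP//B3LYP-D3(BJ)/def2-SVP in the gas phase. Against the geometry's own level, in electronic energy in the gas phase, the change from B3LYP-D3(BJ)/def2-SVP to M06-2X/def2-TZVP//B3LYP-D3(BJ)/def2-SVP lowers the barrier, counted from the minimum at the reactant end of the path, by 1.8 kcal/mol. The other returns a barrier of 78.8 kcal/mol in electronic energy above the minimum at the reactant end of the path at ωB97M-V/def2-TZVP//B3LYP-D3(BJ)/def2-SVP in the gas phase, beside a reaction energy of 20.9 kcal/mol in electronic energy between the minima at the two ends of the path at ωB97M-V/def2-TZVP//B3LYP-D3(BJ)/def2-SVP in the gas phase. Here, in electronic energy in the gas phase, the change from B3LYP-D3(BJ)/def2-SVP to ωB97M-V/def2-TZVP//B3LYP-D3(BJ)/def2-SVP moves the barrier, counted from the minimum at the reactant end of the path, by 0.3 kcal/mol, which counts as about the same.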